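`C[C@H:1]1C[N:5]=[CH:3][O:8]1`

C1-N5 has to form and C1-O8 has to break in the step `C[C@H:1]1C[N:5]=[CH:3][O:8]1>>C[C@H:1]1C[N:5]1[CH:3]=[O:8]`. The bonds that change in this step: a carbon-nitrogen bond forms, a carbon-oxygen bond breaks, a carbon-oxygen single bond becomes a double bond and a carbon-nitrogen double bond becomes a single bond; the members of its class, steps that start from one molecule, drawn from two public data sets and recomputed here, share this pattern. Of a structure only the changing bonds, and which of them have an atom in common, decide on membership; 9 non-hydrogen atoms is the largest member's size.

The starting molecule `C[C@H:1]1C[N:5]=[CH:3][O:8]1` is a five-membered ring of C1, a methylene carbon, N5, C3 and O8. C1 is a stereocentre: it bears the methyl group and one hydrogen, and it is bonded to the methylene carbon and to O8. N5 is joined to that methylene carbon by a single bond and to C3 by a double bond. C3 bears one hydrogen and has a single bond to O8. O8 is the ring oxygen, bonded to C1 and C3.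

In the step, C1-O8 breaks and C1-N5 forms, which puts nitrogen on C1 in place of oxygen. C3-O8 rises to a double bond and N5-C3 drops to a single bond. At the saddle point the reacting atoms C1, N5, C3 and O8 form a ring of four atoms.

The product `C[C@H:1]1C[N:5]1[CH:3]=[O:8]` has a new three-membered ring of C1, the methylene carbon and N5, and N5 now carries a formyl group, made up of C3 with its hydrogen and O8.

Barriers from the minimum at the reactant end of the path, in electronic energy, in the gas phase, on geometries optimised at B3LYP-D3(BJ)/def2-SVP. -0.5 kcal/mol: by so much this step's barrier moves from B3LYP/def2-SVP, 54.1 kcal/mol, to B3LYP-D3(BJ)/def2-SVP, 53.6 kcal/mol. Of its class 50 steps are computed alike: for them that move has a median of -0.5 kcal/mol, and eight of ten lie between -1.0 kcal/mol and -0.1 kcal/mol: this step lies inside that span. The class's median move is small, -0.5 kcal/mol, so it is the allowance that counts; the barrier at B3LYP-D3(BJ)/def2-SVP of a next step computed alike is estimated by its barrier at B3LYP/def2-SVP with the class's median added, give or take 0.5 kcal/mol: it held in eight of ten or more of these steps. Taken as it is, this step's barrier at B3LYP/def2-SVP misses the one at B3LYP-D3(BJ)/def2-SVP by 0.5 kcal/mol; the class's median added gives a sum of 53.6 kcal/mol, 0.0 kcal/mol away: within the allowance. This step is one of the 50 steps counted.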